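A: Here is the step as drawn: `C[C:6](=[CH2:1])[O:4][CH2:3][C:2]#[C:5]c1cccc(F)c1>>C[C:6]([CH2:1][C:5](c1cccc(F)c1)=[C:2]=[CH2:3])=[O:4]`. C6 carries a methyl group, O4 and the methylene end C1, to which it is doubly bonded. From O4 the chain runs to the methylene C3, and C3 sits on the alkyne carbon C2. The other alkyne carbon, C5, bears the ring with the fluorine on it.

B: What has to change to get from that chain to the product?

A: C1-C5 forms and O4-C3 breaks. C6-O4 rises to a double bond, C3-C2 rises to a double bond, and C1-C6 drops to a single bond. The triple bond C2-C5 ends as a double bond. C6 is now a ketone carbon, and C5, C2 and C3 make up the allene, with the ring still on C5.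

B: Give the step its class.

A: As drawn, from left to right, this step is a propargyl Claisen-type [3,3]-sigmatropic rearrangement to an allene.

B: And where does the saddle point come from?

A: The saddle point and the minima on both sides were optimised at B3LYP-D3(BJ)/def2-SVP. At the saddle point the reacting atoms form a ring of six atoms. Every other level here is a single point on those geometries.

B: Then two things are open. How high is the barrier at each level, and which way does each level shift it from the reference?

A: For the energies, what follows is electronic energy at B3LYP-D3(BJ)/def2-SVP in the gas phase, with each barrier counted from the reactant at its lowest located minimum, wherever nothing else is named.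

B: Shifts before barriers, then. Begin with the same functional on a new basis set.

A: With B3LYP-D3(BJ)/def2-SVP as the reference, B3LYP-D3(BJ)/def2-TZVP//B3LYP-D3(BJ)/def2-SVP gives a barrier, counted from the reactant at its lowest located minimum, that is 1.1 kcal/mol lower, in electronic energy in the gas phase.

B: Now a new functional on the original basis set.

A: With B3LYP-D3(BJ)/def2-SVP as the reference, PBE0-D3(BJ)/def2-SVP//B3LYP-D3(BJ)/def2-SVP gives a barrier, counted from the reactant at its lowest located minimum, that is 2.1 kcal/mol higher, in electronic energy in the gas phase.

B: And a third functional on that basis set?

A: With B3LYP-D3(BJ)/def2-SVP as the reference, ωB97X-D/def2-SVP//B3LYP-D3(BJ)/def2-SVP gives a barrier, counted from the reactant at its lowest located minimum, that is 6.1 kcal/mol higher, in electronic energy in the gas phase.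

B: That third functional on its other basis set?

A: With B3LYP-D3(BJ)/def2-SVP as the reference, ωB97X-D/6-311+G(d,p)//B3LYP-D3(BJ)/def2-SVP gives a barrier, counted from the reactant at its lowest located minimum, that is 4.0 kcal/mol higher, in electronic energy in the gas phase.

B: Now the barriers themselves, in that order, starting from the reference. How high is it there?

A: The step has a 28.4 kcal/mol barrier at B3LYP-D3(BJ)/def2-SVP in the gas phase, in electronic energy, above the reactant at its lowest located minimum.

B: And the new basis set?

A: The calculation finds a 27.3 kcal/mol barrier at B3LYP-D3(BJ)/def2-TZVP//B3LYP-D3(BJ)/def2-SVP in the gas phase, in electronic energy, above the reactant at its lowest located minimum.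

B: The second functional?

A: Next comes a 30.5 kcal/mol barrier at PBE0-D3(BJ)/def2-SVP//B3LYP-D3(BJ)/def2-SVP in the gas phase, in electronic energy, above the reactant at its lowest located minimum.

B: And the third functional, on each of its basis sets?

A: It starts with a 34.5 kcal/mol barrier at ωB97X-D/def2-SVP//B3LYP-D3(BJ)/def2-SVP in the gas phase, in electronic energy, above the reactant at its lowest located minimum. The row ends with a 32.4 kcal/mol barrier at ωB97X-D/6-311+G(d,p)//B3LYP-D3(BJ)/def2-SVP in the gas phase, in electronic energy, above the reactant at its lowest located minimum.

B: What about the far end of the path, the allene against the starting chain?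

A: At the reference the step has a reaction energy of -24.8 kcal/mol at B3LYP-D3(BJ)/def2-SVP in the gas phase, in electronic energy, between the reactant and the product, each at its lowest located minimum.

B: And in the order used for the barriers?

A: Next comes a reaction energy of -23.9 kcal/mol at B3LYP-D3(BJ)/def2-TZVP//B3LYP-D3(BJ)/def2-SVP in the gas phase, in electronic energy, between the reactant and the product, each at its lowest located minimum. Then there is a reaction energy of -25.7 kcal/mol at PBE0-D3(BJ)/def2-SVP//B3LYP-D3(BJ)/def2-SVP in the gas phase, in electronic energy, between the reactant and the product, each at its lowest located minimum. The two remaining levels give a reaction energy of -25.5 kcal/mol at ωB97X-D/def2-SVP//B3LYP-D3(BJ)/def2-SVP in the gas phase, in electronic energy, between the reactant and the product, each at its lowest located minimum and a reaction energy of -26.1 kcal/mol at ωB97X-D/6-311+G(d,p)//B3LYP-D3(BJ)/def2-SVP in the gas phase, in electronic energy, between the reactant and the product, each at its lowest located minimum.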